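First thought on seeing `c1(ccc(c(c1-c1c2c(O[C@@]([C@H]2C)(c2ccccc2)C[N:2](C)CCC[CH2:3][Br:1])cc(c1Cl)F)F)OC)C(=O)N>>c1c(F)c(Cl)c(c2[C@H](C)[C@](c3ccccc3)(C[N+:2]3(C)[CH2:3]CCC3)Oc12)-c1c(c(OC)ccc1C(=O)N)F.[Br-:1]`: the forecaster pictured the neutral amine nitrogen N2 reaching C3 from the rear and pushing bromide off.

In kind, the step is a ring closure in which an amine expels bromide from its own chain.

Reading the drawing myself: N2-C3 forms and C3-Br1 breaks. In the product the nitrogen sits in a five-membered ring and carries a formal positive charge, and bromide stands apart as an anion.

Back to the forecast. The forecaster reasoned that two neutral ends would become a cation and an anion, and that this separation of charge would be costly in the gas phase. It expected a late, strongly polarised transition state. The forecaster reasoned that the ring closure would freeze only a few rotors. The forecaster expected the four-carbon tether to bend the approach away from a line, at some added cost. N2 should be a fairly good nucleophile, but the forecaster thought the methylene beside the quaternary carbon would slightly disfavour the ammonium-like centre. Against this, the departing bromide should be held by the attraction of the developing cation, and it might gain a little from polarised hydrogens of the primary amide group. The forecaster reasoned that a primary C3 would be easy to reach. Weighing all this, the forecaster guessed a value for the barrier. The forecaster expected C3-Br1 to stretch well beyond its normal length and N2-C3 to be fairly advanced at the transition state.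

Now the calculation. Both geometries and energies stem from OrbMol v2, which is a neural network potential. Gas-phase free energy (298 K and 1 atm, low modes after Grimme) is meant, measured from the reactant-side minimum.

Energy comes up first in my notes. This step has a barrier that comes to 25.8 kcal/mol. The blind forecast of 23.0 kcal/mol for the barrier came out 2.8 kcal/mol too low. Next comes a reaction energy of 16.4 kcal/mol from one end of the path to the other, with the products together as an ion pair. A single starting conformer lies behind the barrier.

On to the bonds at the transition state. GFN2-xTB supplied the bond orders, of Wiberg's kind. The saddle point carries a bond order of 0.36 for N2-C3 in the transition state and a bond order of 0.53 for C3-Br1.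

Lengths, then, taking the new bond. The product has N2-C3 at 1.53 Å at the product end, and the saddle point has N2-C3 measuring 1.99 Å in the transition structure. The forecast of 2.02 Å for N2-C3 ended up 0.03 Å too long.

Now the bond to bromine. The reactant has a C3-Br1 distance of 1.95 Å at the reactant end of the path, and the saddle point has C3-Br1 measuring 2.52 Å at the transition state. The forecast of 2.60 Å for C3-Br1 came out 0.08 Å too long. The potential approximates ωB97M-V with def2-TZVPD. The uphill reaction energy belongs to the gas phase. A polar solvent stabilises the ammonium and bromide ions, and there such a ring closure runs downhill.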